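What barrier does the calculation give for the step `C=[C:8](O/[CH:9]=[CH:3]\C)[O:6]N>>C=[C:8]1O[CH:9]1[CH:3](C)[O:6]N`, and what allowance does that step's class give for a next step? On C8 of the reactant sit a methylene group held by a double bond, an oxygen that leads on to C9, and O6, which carries an amino group; C9 carries one hydrogen and is double-bonded to C3, which carries one hydrogen and a methyl group. In this step, as in every member of its class, a carbon-carbon bond forms, a carbon-oxygen bond forms, a carbon-oxygen bond breaks and a carbon-carbon double bond becomes a single bond; the members are steps that start from one molecule, all from a public data set and recomputed here. The sorting looks at the changing bonds and at which of them share an atom, at nothing beyond in the molecule; the members hold up to 10 non-hydrogen atoms. The reactant and the product are isomers, and the step starts from this one open-chain molecule. C8-O6 breaks, which takes O6 and its amino group off C8. C3-O6 forms, and that group now stands on C3. C8-C9 forms between two carbons that the reactant links through the bridging oxygen. C9-C3 drops to a single bond. At the saddle point C8, C9, C3 and O6 form a ring of four atoms. New in the product is a three-membered ring made of C8, C9 and the bridging oxygen, with the methylene group outside the ring on C8. C9 now bears C8, the ring oxygen, one hydrogen and C3, and C3 now bears O6 beside its methyl group and hydrogen. Both barriers are electronic energies in the gas phase, counted from the minimum at the reactant end of the path, on geometries from B3LYP-D3(BJ)/def2-SVP. The barrier of this step: 89.0 kcal/mol at M06-2X/def2-TZVP; 87.0 kcal/mol at ωB97M-V/def2-TZVP; the move, -2.0 kcal/mol. Of its class 125 steps are computed alike: for them that move has a median of -2.7 kcal/mol, and eight of ten lie between -3.8 kcal/mol and -1.8 kcal/mol: this step lies inside that span. The barrier at ωB97M-V/def2-TZVP of a next step computed alike is estimated by its barrier at M06-2X/def2-TZVP with the class's median added, give or take 1.1 kcal/mol: in the class itself that held for eight of ten or more of the steps. Left as it stands, this step's 89.0 kcal/mol at M06-2X/def2-TZVP lies 2.0 kcal/mol from its barrier at ωB97M-V/def2-TZVP; with the median added the sum reads 86.3 kcal/mol and misses by 0.7 kcal/mol: within the allowance. This step belongs to the 125 steps counted.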